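`O=[S:4]1(=O)[CH2:7][CH:2]=[CH:5][CH2:1]1>>O=[S:4]=O.[CH2:7]=[CH:2][CH:5]=[CH2:1]`

`CC(C)(C)[C:5]1=[CH:2][CH2:7][S:4](=O)(=O)[CH2:1]1>>CC(C)(C)[C:5]([CH:2]=[CH2:7])=[CH2:1].O=[S:4]=O`

Taken from left to right as drawn, the one reaction is a cheletropic loss of sulfur dioxide from a 3-sulfolene to a diene and so is the other.

One thing separates the two structures: the hydrogen member has a hydrogen on C5, and the tert-butyl member has a tert-butyl group there. The left-hand side of each reaction is one molecule, a five-membered ring of four carbons and one sulfur, with two oxygens on the sulfur and one carbon-carbon double bond in the ring. The right-hand side is two molecules: sulfur dioxide and an open chain of four carbons with two double bonds. In the tert-butyl member, that chain carries the tert-butyl group.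

For both members, C7-S4 breaks and C1-S4 breaks, so S4 is bonded to no carbon on the right-hand side. C7-C2 rises to a double bond, and C5-C1 rises to a double bond. C2-C5 drops to a single bond.

The tert-butyl group stands on C5 on each side, so it sits on an atom whose bonds change. On the left-hand side, C5 has its double bond to C2 and its single bond to C1, and C1 lies between C5 and S4. On the right-hand side, C5 has its double bond to C1 and its single bond to C2.

What is compared throughout is the reaction energy at B3LYP-D3(BJ)/def2-SVP in the gas phase; right-hand side less left-hand side, taken between the separate, relaxed molecules of the two sides: that is either member's reaction energy; neither kind of energy has structures of its own: structures and harmonic frequencies are those of B3LYP-D3(BJ)/def2-SVP; lower means further towards the negative; at 1.0 kcal/mol or less apart, two reaction energies are too close to call; free energy is meant at 298.15 K, with each molecule as an ideal gas at 1 atm; where one molecule becomes two, vibration is traded for the free motion of a further molecule, and the entropy so gained puts the reaction energy in free energy below the electronic one.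

Taken in electronic energy, the reaction energy is 6.0 kcal/mol in the hydrogen member's case and 12.7 kcal/mol in the tert-butyl member's; the hydrogen member's reaction energy is the lower of the two, by 6.7 kcal/mol.

The reaction energies in free energy are -9.8 kcal/mol (the hydrogen member) and -3.8 kcal/mol (the tert-butyl member): a difference of 6.0 kcal/mol, and the hydrogen member lies lower.

The tert-butyl member's reaction energy less the hydrogen member's equals the energy of an exchange on paper, in which the tert-butyl member's reaction runs forwards and the hydrogen member's backwards.

On going from electronic energy to free energy the reaction energy of the hydrogen member shifts by -15.8 kcal/mol, the one of the tert-butyl member by -16.5 kcal/mol; that takes the difference from +6.7 kcal/mol to +6.0 kcal/mol: a change of 0.7 kcal/mol.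

From 285 reactions of this class 365 pairs were formed and counted: the median sizes are 16.4 kcal/mol for the shift of a reaction energy and 0.4 kcal/mol for the change of a difference; in eight pairs out of ten the change stays at 0.8 kcal/mol or less; ranking is possible in electronic energy for 269 pairs: in free energy the ranking comes out the same in 248, opposite in none, too close to call in 21; that count includes this pair.

For one more pair from the class, no correction is applied: the difference in electronic energy is taken over in free energy, and eight times out of ten that misses by 0.8 kcal/mol or less; the lower member stays the lower in 248 of 269 pairs that can be ranked; for a single reaction energy the median shift is 16.4 kcal/mol, two times the difference's 0.4 kcal/mol or more; what is measured is the change of the kind of energy, not the error of the harmonic treatment.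

For this pair the rule is off by 0.7 kcal/mol, a miss within the 0.8 kcal/mol that covers eight pairs in ten; the ranking is the same both times: the hydrogen member lies lower in electronic energy and in free energy.

How often such an estimate holds was counted on some computed cases of the class; for further cases it may hold less often.

On the same geometries the more reliable ωB97M-V/def2-TZVP gives electronic reaction energies of +16.6 kcal/mol for the hydrogen member and +21.8 kcal/mol for the tert-butyl member. In free energy that makes +5.3 kcal/mol for the tert-butyl member, which is uphill, not downhill.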